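The bonds to make and break are named by their atom labels on this drawing: `O=CC/[C:8]([CH2:1]C=O)=[O+:6]/[O-:2]>>O=CC/[C:8](=[CH:1]\C=O)[O:6][OH:2]`. As drawn, from left to right, this step is a 1,4-shift of a hydrogen from the syn alkyl group of a carbonyl oxide to its end oxygen. H1-O2 forms and H1-C1 breaks. C1-C8 rises to a double bond, and C8-O6 drops to a single bond. The left side is a carbonyl oxide: C8 is double-bonded to O6, which carries the formal positive charge, and O6 is bonded to O2, which carries the formal negative charge. C8 also bears two arms, each a methylene carbon joined to an aldehyde group, and C1 is the methylene carbon of one arm, holding H1 and a second hydrogen. The right side is a neutral vinyl hydroperoxide, with O6 between C8 and O2 and no formal charge on either oxygen. C1 there bears one hydrogen and an aldehyde group, and C8 bears the other arm. Electronic energies in the gas phase are used throughout; both levels are run on one set of geometries, from B3LYP-D3(BJ)/def2-SVP; reaction energies are differences between the reactant and the product, each at its lowest located minimum. This step's reaction energy is -26.8 kcal/mol at M06-2X/def2-TZVP and -24.7 kcal/mol at ωB97M-V/def2-TZVP; that is a shift of +2.1 kcal/mol. Over 62 counted steps of this class, shifts run from +1.3 kcal/mol to +2.2 kcal/mol in eight cases of ten, with a median of +1.7 kcal/mol; this step is among those counted and lies inside that span. Given a further step of the class, the class's rule gives its reaction energy at ωB97M-V/def2-TZVP as the one at M06-2X/def2-TZVP plus 1.7 kcal/mol, allowing 0.5 kcal/mol, that span's farthest reach from its median; the margin tells how well the one level can stand in for the other in this class, not how accurate either is. For this step the rule yields -26.8 kcal/mol plus 1.7 kcal/mol, that is -25.1 kcal/mol; the calculation at ωB97M-V/def2-TZVP has -24.7 kcal/mol; the difference, 0.4 kcal/mol, is inside the margin.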